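`O=C1CC[N+:7](=[CH2:9])[N-:5]1.OC[C:4]#[CH:8]`

Both reactions join the same five-membered ring, `[CH2:9]=[N+:7]1CCC(=O)[N-:5]1`, to a terminal alkyne. The ring carries a formal positive charge on N7, which bears the methylene carbon C9 by a double bond, and a formal negative charge on the adjacent ring atom N5. The alkyne offers its inner carbon C4 and its terminal carbon C8, which holds the hydrogen. With the hydroxymethyl group on the alkyne, the reaction is drawn as `O=C1CC[N+:7](=[CH2:9])[N-:5]1.OC[C:4]#[CH:8]>>O=C1CC[N:7]2[CH2:9][C:4](CO)=[CH:8][N:5]12`. The same two bonds form in both reactions, C9-C4 and N5-C8, while C9-N7 drops to a single bond and C4-C8 ends as a double bond in the new ring. The products `O=C1CC[N:7]2[CH2:9][C:4](CO)=[CH:8][N:5]12` and `O=C1CC[N:7]2[CH2:9][C:4](C(F)(F)F)=[CH:8][N:5]12` each hold two fused five-membered rings. What differs is one group: `[CH:8]#[C:4]CO` bears hydroxymethyl and `[CH:8]#[C:4]C(F)(F)F` bears trifluoromethyl. That group stands directly on C4, an atom that gains a bond in the step, and next to C8, the atom that gains the other new bond. What does the exchange do to the barrier? How long are the new bonds at the transition state of each member, how far has each come, and where does the step end? For the energies, here the level is ωB97M-V/def2-TZVP//B3LYP-D3(BJ)/def2-SVP in the gas phase, energies are told in electronic energy and a barrier is measured from the separated molecules, save where something else is named. With the group exchanged, from the trifluoromethyl member to the hydroxymethyl member the barrier in electronic energy above the separated molecules at ωB97M-V/def2-TZVP//B3LYP-D3(BJ)/def2-SVP in the gas phase goes up by 5.5 kcal/mol, from 3.7 kcal/mol to 9.2 kcal/mol. The transition state of each member comes next. The group stands on C4. The bond to ask about at the outset is C9-C4. The hydroxymethyl member has a C9-C4 distance of 2.23 Å at the transition state of the hydroxymethyl member, and the trifluoromethyl member has a C9-C4 distance of 2.26 Å at the transition state of the trifluoromethyl member. The other new bond, N5-C8, ends on C8, the neighbour of C4. By bond order is meant the Wiberg bond order in the IAO basis, at B3LYP-D3(BJ)/def2-SVP. Set side by side, the two members are about the same in the N5-C8 distance, the share of its change in bond order that C9-C4 has made and the share of its change in bond order that N5-C8 has made, all at the transition state. Bond by bond, at the transition state of the trifluoromethyl member, C9-C4 and N5-C8 are about equally far along. Along the path, the transition state is early in both members. The end of the step comes next. The reaction energy in electronic energy between the separate, relaxed molecules of the two sides at ωB97M-V/def2-TZVP//B3LYP-D3(BJ)/def2-SVP in the gas phase for the hydroxymethyl member, -60.5 kcal/mol, is higher than that for the trifluoromethyl member, -66.4 kcal/mol. A second pair of barriers stands beside these: the barrier in electronic energy above the separated molecules at B3LYP-D3(BJ)/def2-SVP in the gas phase for the trifluoromethyl member, -0.4 kcal/mol, is lower than that for the hydroxymethyl member, 5.1 kcal/mol.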